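Handed the drawing `CC[C:9]#[N+:7][CH2-:4].C[C:1]#[C:5]C1CCC1>>CC[C:9]1=[N:7][CH2:4][C:1](C)=[C:5]1C1CCC1`, the forecaster thought at once of the energy that closing a ring should release. As drawn, from left to right, this step is a 1,3-dipolar cycloaddition of a nitrile ylide to an alkyne. Partner A is `[CH2-:4][N+:7]#[C:9]CC`, which bears C4, N7 and C9, and partner B is `C[C:1]#[C:5]C1CCC1`, which bears C1 and C5. Partner A carries an ethyl group on C9 and ends in a methylene carbon, C4. Partner B has a methyl group on C1 and a cyclobutyl group on C5. The product, `CC[C:9]1=[N:7][CH2:4][C:1](C)=[C:5]1C1CCC1`, holds a five-membered ring. Two bonds form, C9-C5 and C4-C1, and the drawing shows none breaking.

What could be said from this alone? The forecaster reasoned that two new bonds and no broken one should make the step strongly exothermic. It concluded that the transition state would be early, with the forming bonds still long. How high should the climb be? The forecaster reasoned that partner A should be among the most reactive of its kind and partner B a moderate partner, with only alkyl groups on its triple bond. It judged the barrier from that pairing. What about the two distances? The forecaster pictured the highest occupied orbital of partner A concentrated on C4, with C4 reaching toward the alkyne, but was probably mistaken about that orbital, which in a simple nitrile ylide is usually largest on the nitrile carbon, here C9. It expected C4-C1 to be the shorter of the two forming bonds. It expected the cyclobutyl group on C5 to keep C9-C5 farther out.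

Each of those claims needs its own number, and the energy comes first. Unless the sentence names something else, read every energy as electronic energy at ωB97M-V/def2-TZVP on geometries from B3LYP-D3(BJ)/def2-SVP in the gas phase and every barrier as measured from the separated molecules. What does the whole step release? The calculation gives a reaction energy of -93.8 kcal/mol at ωB97M-V/def2-TZVP//B3LYP-D3(BJ)/def2-SVP in the gas phase, in electronic energy, between the separate, relaxed molecules of the two sides. How high is the saddle point above the start? The climb comes out as an 11.1 kcal/mol barrier at ωB97M-V/def2-TZVP//B3LYP-D3(BJ)/def2-SVP in the gas phase, in electronic energy, above the separated molecules. The blind forecast of 12.0 kcal/mol for the barrier in electronic energy above the separated molecules at ωB97M-V/def2-TZVP//B3LYP-D3(BJ)/def2-SVP in the gas phase proved 0.9 kcal/mol too high, which counts as a hit.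

Next come the distances, one bond at a time. The optimised structure has a C9-C5 distance of 2.44 Å at the transition state. The forecast of 2.55 Å for C9-C5 proved 0.11 Å too long, which counts as a hit. The other new bond needs the same check. Here the saddle point has a C4-C1 distance of 2.51 Å. The forecast of 2.20 Å for C4-C1 proved 0.31 Å too short. Which of the two is the longer? C4-C1 at the transition state, 2.51 Å, is longer than C9-C5, 2.44 Å. The forecast that C4-C1 would be the shorter forming bond did not hold. What do these distances have to reach? The ring closes with a C9-C5 distance of 1.49 Å at the product end of the path and a C4-C1 distance of 1.51 Å.

Distances alone leave open how much bonding has developed and where the electrons have gone. Bond orders are Wiberg bond orders in the IAO basis and charges are IAO charges, at B3LYP-D3(BJ)/def2-SVP. Which pairing of frontier orbitals has the narrower gap? The gap from the HOMO of partner A to the LUMO of partner B at B3LYP-D3(BJ)/def2-SVP, 6.4 eV, and the gap from the HOMO of partner B to the LUMO of partner A at B3LYP-D3(BJ)/def2-SVP, 6.6 eV, are about the same. Does charge pass between the molecules? Partner A has given up 0.10 e of charge at the transition state, and partner B has taken up 0.10 e of charge at the transition state. The methylene end of partner A shows -0.30 e on C4 at the reactant end of the path, then -0.25 e on C4 at the transition state. Its other terminus shows -0.07 e on C9 at the reactant end of the path, then 0.04 e on C9 at the transition state.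

What has happened to the bonds themselves at the saddle point? The structure has C9-C5 with a bond order of 0.20 and C4-C1 with a bond order of 0.20. In the old framework it has C5-C1 with a bond order of 2.56 and C4-N7 with a bond order of 1.45. How far have the new bonds come? C9-C5 has covered 19% of the way to its product bond order, and C4-C1 has covered 20% of the way to its product bond order. C4-C1 and C9-C5 are about equally far along at the transition state, with a synchronicity of 0.97 at the transition state. And the shape of the path? The path runs in one stage. One question remains, the place of the saddle point along that path. The blind forecast that the transition state would be early holds: the saddle point is early.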